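I have this step: `Br[C:9]#[N+:3][O-:2].c1coc([CH:1]=[O:8])n1>>Br[C:9]1=[N:3][O:2][C@H:1](c2ncco2)[O:8]1`. As drawn, from left to right, this step is a 1,3-dipolar cycloaddition of a nitrile oxide to a carbonyl group. Which bonds have to be made and broken here, and what does each molecule look like on the two sides?

Two bonds have to be made: C9-O8 and O2-C1. The drawing shows no atom leaving, and each side keeps all its atoms. What gives way lies within multiple bonds: C9-N3 drops from a triple to a double bond, and O8-C1 drops to a single bond.

Now the molecules on the left. The first, `[O-:2][N+:3]#[C:9]Br`, is a nitrile oxide with a bromine on its carbon, C9. Its nitrogen, N3, carries a formal positive charge, and its oxygen, O2, carries a formal negative charge. The second, `[O:8]=[CH:1]c1ncco1`, is an aldehyde whose carbonyl carbon is C1 and whose carbonyl oxygen is O8. Besides its hydrogen, C1 bears an oxazole ring, attached through the ring carbon that stands between the ring oxygen and the ring nitrogen.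

On the right there is a single molecule, `Br[C:9]1=[N:3][O:2][C@H:1](c2ncco2)[O:8]1`. Its new five-membered ring contains C9, N3, O2, C1 and O8, and both formal charges are gone. The bromine sits on C9, now a ring carbon. C1 is a stereocentre, drawn with one defined configuration, and carries the hydrogen and the oxazole ring.

Geometries, harmonic frequencies and energies are all computed at B3LYP-D3(BJ)/def2-SVP in the gas phase; for both reaction energies the reactant side's energy is taken off the product side's: a difference between the separate, relaxed molecules of the two sides; in this class two molecules become one; free energies are for ideal gases at 298.15 K, each species at 1 atm; the entropy term of a correction is minus that temperature times the change of entropy, so a loss of entropy gives it a plus sign. A correction of +15.6 kcal/mol leads from this step's reaction energy of -32.7 kcal/mol in electronic energy to -17.1 kcal/mol in free energy. Two molecules end as one, so free motion has turned into vibration: the entropy term alone comes to +13.7 kcal/mol; the remaining +1.9 kcal/mol of the correction comes from zero-point energy and thermal enthalpy. Taking every class together, over 30,148 computed steps in which two molecules become one, none larger than 28 non-hydrogen atoms, +18.1 kcal/mol is the median correction, and from +16.0 kcal/mol to +19.8 kcal/mol lie four in five; where no class is known, the rule by the count of molecules serves: add 18.1 kcal/mol to the electronic reaction energy and keep a margin of 2.1 kcal/mol. That margin comes from the classes counted, most of them cycloadditions, and does not hold for every class: many steps that join two molecules add only about 15 kcal/mol. Among 75 counted steps of this class the median correction is +17.4 kcal/mol; +16.2 kcal/mol to +18.4 kcal/mol holds four in five; this step lies under that range. To estimate the reaction energy in free energy of a further step of this class, add 17.4 kcal/mol to its electronic reaction energy and allow a margin of 1.2 kcal/mol (how far that range reaches from its median: at least four in five of the counted steps stay within that margin); what the margin covers is the correction's spread, not the error of a reaction energy. On this step, by the count of molecules alone, -32.7 kcal/mol plus 18.1 kcal/mol gives -14.6 kcal/mol, which lies 2.5 kcal/mol from the computed -17.1 kcal/mol: outside the count's margin of 2.1 kcal/mol. By the class's rule the estimate is -32.7 kcal/mol plus 17.4 kcal/mol, or -15.3 kcal/mol: a gap of 1.8 kcal/mol to the computed -17.1 kcal/mol, outside that rule's margin of 1.2 kcal/mol; here the class's rule comes nearer. This step's electronic reaction energy is better taken from ωB97M-V/def2-TZVP, which on the same geometries gives -42.4 kcal/mol.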